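The step is drawn as `CC(=O)/[CH:5]=[N+:9](/C)[O-:6].C/[N:1]=[CH:4]/CC(F)(F)F>>CC(=O)[C@@H:5]1[N:9](C)[O:6][N:1](C)[C@H:4]1CC(F)(F)F`. On the left, C5 carries an acetyl group and a double bond to N9; N9 bears a methyl group and O6, and the formal charges stand on these two atoms, positive on N9 and negative on O6. In the other reactant, N1 bears a methyl group and a double bond to C4, and C4 carries a methylene group that ends in a trifluoromethyl group.

As drawn, from left to right, this step is a 1,3-dipolar cycloaddition of a nitrone to an imine. This way round is one of two ways in which these two partners could add; calculation alone does not settle which way such partners take in an experiment.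

Two bonds form, C5-C4 and O6-N1, and the product carries a ring of five atoms: C5, N9, O6, N1 and C4. C5-N9 drops to a single bond, and C4-N1 drops to a single bond. The saddle point between the two ends has the exo shape, with the acetyl carbonyl group s-trans to the reacting C5-N9 double bond. How high is the barrier to this step? And what becomes of that number when the kind of energy, the level of theory or the medium is changed?

Unless the sentence names something else, read every energy as electronic energy at ωB97M-V/def2-TZVP on geometries from B3LYP-D3(BJ)/def2-SVP in the gas phase and every barrier as measured from the separated molecules. For this saddle point, the calculation arrives at a 25.6 kcal/mol barrier in electronic energy above the separated molecules at ωB97M-V/def2-TZVP//B3LYP-D3(BJ)/def2-SVP in the gas phase.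

Zero-point energy is the first correction, and with it comes a 26.4 kcal/mol barrier in electronic energy with zero-point energy above the separated molecules at ωB97M-V/def2-TZVP//B3LYP-D3(BJ)/def2-SVP in the gas phase. The enthalpy of activation is the heat taken up at constant pressure in bringing the starting molecules to the saddle point. Its value here is a 26.0 kcal/mol barrier in enthalpy above the separated molecules at ωB97M-V/def2-TZVP//B3LYP-D3(BJ)/def2-SVP in the gas phase. Free energy is the next kind, with a 39.1 kcal/mol barrier in free energy (harmonic, 1 atm) above the separated molecules at ωB97M-V/def2-TZVP//B3LYP-D3(BJ)/def2-SVP in the gas phase. The treatment of the low modes is a further choice, and it leads to a 40.3 kcal/mol barrier in free energy (low modes after Grimme, 1 atm) above the separated molecules at ωB97M-V/def2-TZVP//B3LYP-D3(BJ)/def2-SVP in the gas phase. The standard state remains, and the harmonic treatment then leads to a 37.2 kcal/mol barrier in free energy (harmonic, 1 M) above the separated molecules at ωB97M-V/def2-TZVP//B3LYP-D3(BJ)/def2-SVP in the gas phase. The other treatment of the low modes, on that same standard state, leads to a 38.4 kcal/mol barrier in free energy (low modes after Grimme, 1 M) above the separated molecules at ωB97M-V/def2-TZVP//B3LYP-D3(BJ)/def2-SVP in the gas phase.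

The structures can also stay as they are while the calculation on them changes. Keeping the structures of the saddle point and of the minima on both sides as B3LYP-D3(BJ)/def2-SVP gave them, the barrier in electronic energy above the separated molecules in the gas phase is 20.8 kcal/mol at B3LYP-D3(BJ)/def2-SVP, 30.1 kcal/mol at B3LYP/6-31G(d), 27.3 kcal/mol at ωB97X-D/def2-TZVP and 25.6 kcal/mol at ωB97M-V/def2-TZVP. Set against the level that produced the geometries, going from B3LYP-D3(BJ)/def2-SVP to B3LYP/6-31G(d)//B3LYP-D3(BJ)/def2-SVP, in electronic energy in the gas phase, raises the barrier, counted from the separated molecules, by 9.3 kcal/mol. Likewise, going from B3LYP-D3(BJ)/def2-SVP to ωB97X-D/def2-TZVP//B3LYP-D3(BJ)/def2-SVP, in electronic energy in the gas phase, raises the barrier, counted from the separated molecules, by 6.5 kcal/mol.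

Solvent is the remaining variable, in four continuum descriptions. Going from the gas phase to a conductor-like polarizable continuum model of acetonitrile at B3LYP-D3(BJ)/def2-SVP, in electronic energy, moves the barrier, counted from the separated molecules, by 1.0 kcal/mol: the two values count as about the same. Similarly, going from the gas phase to the SMD (solvation model based on density) continuum model of acetonitrile at B3LYP-D3(BJ)/def2-SVP, in electronic energy, moves the barrier, counted from the separated molecules, by 0.5 kcal/mol: the two values count as about the same. For the other solvent, going from the gas phase to a conductor-like polarizable continuum model of toluene at B3LYP-D3(BJ)/def2-SVP, in electronic energy, moves the barrier, counted from the separated molecules, by 0.7 kcal/mol: the two values count as about the same. The second model of that solvent differs: going from the gas phase to the SMD (solvation model based on density) continuum model of toluene at B3LYP-D3(BJ)/def2-SVP, in electronic energy, raises the barrier, counted from the separated molecules, by 1.3 kcal/mol.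

The step shows a reaction energy of 16.2 kcal/mol in electronic energy between the minima at the two ends of the path at B3LYP-D3(BJ)/def2-SVP in the gas phase. The calculation gives a reaction energy of 8.2 kcal/mol in electronic energy between the minima at the two ends of the path at ωB97M-V/def2-TZVP//B3LYP-D3(BJ)/def2-SVP in the gas phase.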